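Look at what you can read off the reaction as drawn: `C[C:1]([O:3][C@H:6](C1CCC1)[CH:4]=[CH2:7])=[NH:9]>>C[C:1](=[O:3])[NH:9][CH2:7]/[CH:4]=[CH:6]/C1CCC1`. As drawn, from left to right, this step is a [3,3]-sigmatropic rearrangement of an allylic imidate to an amide (the Overman type).

What sits on the reacting atoms of the imidate? C1 carries a methyl group, a single bond to O3 and a double bond to N9, and N9 bears one hydrogen. O3 is joined to C6, a stereocentre as drawn. C6 holds a hydrogen, a cyclobutane ring and a vinyl group made up of C4 and C7, with C7 as its methylene end. Which bonds must change to reach the amide? N9-C7 forms and O3-C6 breaks. C1-O3 rises to a double bond and N9-C1 drops to a single bond. At the other end of the chain, C6-C4 rises to a double bond and C4-C7 drops to a single bond. What do you see at C6 in the product? It is now an alkene carbon bearing one hydrogen and the cyclobutane ring, and it is no longer a stereocentre. The new alkene is drawn trans, with C7 and the cyclobutane ring on opposite sides.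

The level is B3LYP-D3(BJ)/def2-SVP throughout, and the kind of energy is electronic; every barrier is taken from the reactant at its lowest located minimum; a solvent model enters by single points alone, on the geometries optimised in the gas phase. From the gas phase to a conductor-like polarizable continuum model of acetonitrile this step's barrier goes from 32.4 kcal/mol to 31.9 kcal/mol; the shift with the change of medium is -0.5 kcal/mol. Across the 395 steps counted in this class, the median of the shifts is -1.9 kcal/mol, and -3.3 kcal/mol to -0.4 kcal/mol is the span of eight in ten; this step belongs to those counted and lies within that span. Where a further step of this class comes in, the estimate of the barrier in the conductor-like model of acetonitrile is the value in the gas phase less 1.9 kcal/mol, plus or minus 1.5 kcal/mol (so far does the span reach from its median); the margin tells how well the one medium's barrier can stand in for the other's, nothing on the continuum model's accuracy; with 1.5 kcal/mol of margin on 1.9 kcal/mol, eight cases of ten share the sign of the shift, while its size runs from -3.3 kcal/mol to -0.4 kcal/mol. On the present step 32.4 kcal/mol less 1.9 kcal/mol comes out at 30.5 kcal/mol; the barrier computed in the conductor-like model of acetonitrile is 31.9 kcal/mol, a distance of 1.4 kcal/mol, inside the margin; the barrier in the gas phase, left as it is, lies 0.5 kcal/mol from the value computed in the conductor-like model of acetonitrile: nearer than the rule's estimate.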